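`N#C[C:2]1(C#N)[CH2:9][N:6]1c1ccc(-c2ccccc2F)cc1>>N#C[C-:2](C#N)[N+:6](c1ccc(-c2ccccc2F)cc1)=[CH2:9]`

`N#C[C:2]1(C#N)[CH2:9][N:6]1c1ccc(C(=O)C(F)(F)F)cc1>>N#C[C-:2](C#N)[N+:6](c1ccc(C(=O)C(F)(F)F)cc1)=[CH2:9]`

Each of the two reactions drawn here, read from left to right, is a ring opening of an aziridine to an azomethine ylide.

The single change between the two structures is one group on the benzene ring attached to N6: the 2-fluorophenyl member has a 2-fluorophenyl ring there, and the trifluoroacetyl member has a trifluoroacetyl group. Everything else in the drawings is the same, labels included. Note for later: the fluorine of the 2-fluorophenyl member sits on the outer ring, on the carbon next to the one joining the two rings. In the trifluoroacetyl member, a ketone carbon is bonded directly to the benzene ring and carries a trifluoromethyl group.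

Each reactant has a three-membered ring made of N6, the methylene carbon C9 and C2. C2 carries two cyano groups, and N6 carries the benzene ring. The changed group stands para to N6 on that benzene ring, so it is on no reacting atom and next to none.

In both members, C2-C9 breaks and the small ring opens; no new bond forms between separate atoms. N6-C9 rises to a double bond. Each product is an open-chain azomethine ylide: C9 is a methylene end, N6 has a formal positive charge, and C2 has a formal negative charge, still bonded to N6 and to both cyano groups.

Either member's barrier starts from the reactant at its lowest located minimum; one set of geometries, from B3LYP-D3(BJ)/def2-SVP, serves both levels; gaps of 1.0 kcal/mol or less are left uncalled; electronic energy and the gas phase hold for every barrier here.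

The 2-fluorophenyl member's barrier stands at 24.3 kcal/mol and the trifluoroacetyl member's at 25.1 kcal/mol at B3LYP-D3(BJ)/def2-SVP, a gap of 0.8 kcal/mol: too close to call.

The barriers at ωB97M-V/def2-TZVP are 32.4 kcal/mol for the 2-fluorophenyl member and 33.5 kcal/mol for the trifluoroacetyl member, a gap of 1.1 kcal/mol with the 2-fluorophenyl member as the lower.

With the change of level the 2-fluorophenyl member's barrier moves by +8.1 kcal/mol and the trifluoroacetyl member's by +8.4 kcal/mol; the gap between the two, counted as the trifluoroacetyl member's barrier less the 2-fluorophenyl member's, changes from +0.8 kcal/mol to +1.1 kcal/mol, by 0.3 kcal/mol.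

For the 90 pairs counted in this class, which 50 reactions make up, a single barrier moves by a median of 8.2 kcal/mol, the gap of a pair by a median of 0.2 kcal/mol, signs left aside; eight of ten gaps keep within 0.3 kcal/mol; of the 16 pairs whose gap is called at B3LYP-D3(BJ)/def2-SVP, the order is kept at ωB97M-V/def2-TZVP by 16, turned round by none and too close to call for none; this pair is among those counted.

When a further pair of the class is taken up, the gap at B3LYP-D3(BJ)/def2-SVP stands for the gap at ωB97M-V/def2-TZVP, give or take 0.3 kcal/mol in eight cases of ten; a barrier by itself moves by 8.2 kcal/mol in the median, at least twice as far as a gap (0.2 kcal/mol); what is counted is how the change of level carries through a pair, not the error of either level.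

Here the gap moves by 0.3 kcal/mol and so lies within the 0.3 kcal/mol that eight of ten keep; the order of the two is too close to call at B3LYP-D3(BJ)/def2-SVP and called at ωB97M-V/def2-TZVP, with the 2-fluorophenyl member the lower.

How often such an estimate holds was counted on some computed cases of the class; for further cases it may hold less often.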